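The bonds to make and break can be read straight off the drawing, `CS[C:3](=[S:9])[O:8][C@@H:7](C)[CH2:5]CCOC(C)=O>>CS[C:3]([SH:9])=[O:8].CC(=O)OCC/[CH:5]=[CH:7]\C`: H5-S9 forms, H5-C5 breaks and C7-O8 breaks. The step drawn here, read from left to right, is a Chugaev elimination.

I start on the left side. C3 carries a methylthio group, a double bond to S9 and a single bond to O8, and O8 links it to C7, which bears a methyl group. Next door, C5 holds H5 and the chain that ends in the acetate ester. On the right, S9 has picked up H5, giving `CS[C:3](=[O:8])[SH:9]`, and the carbon chain leaves as the alkene `C/[CH:7]=[CH:5]\CCOC(C)=O`. O8-C3 rises to a double bond, C3-S9 drops to a single bond and C5-C7 rises to a double bond.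

The saddle point and the minima on both sides were optimised at B3LYP-D3(BJ)/def2-SVP, and at the saddle point the reacting atoms form a ring of six atoms. Every other level here is a single point on those structures. Anyone planning this step has two questions: how high is the barrier, and how far apart do the two sides lie? A third follows from the first two: how much do those numbers differ from level to level?

The level is B3LYP-D3(BJ)/def2-SVP in the gas phase, the energies are given in electronic energy and a barrier is counted from the reactant at its lowest located minimum, unless something else is named. For the climb from the reactant to the saddle point, the calculation has a barrier that comes to 36.7 kcal/mol above the reactant at its lowest located minimum, in electronic energy at B3LYP-D3(BJ)/def2-SVP in the gas phase. The step as drawn carries an 18.3 kcal/mol reaction energy between the separate, relaxed molecules of the two sides, in electronic energy at B3LYP-D3(BJ)/def2-SVP in the gas phase.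

I take the other levels one functional at a time: B3LYP/6-31G(d), PBE0-D3(BJ)/def2-TZVP, M06-2X/def2-TZVP, ωB97X-D/def2-TZVP and ωB97M-V/def2-TZVP.

The first single point shows a barrier that comes to 37.8 kcal/mol above the reactant at its lowest located minimum, in electronic energy at B3LYP/6-31G(d)//B3LYP-D3(BJ)/def2-SVP in the gas phase. For the step as drawn it has a 13.0 kcal/mol reaction energy between the separate, relaxed molecules of the two sides, in electronic energy at B3LYP/6-31G(d)//B3LYP-D3(BJ)/def2-SVP in the gas phase. From B3LYP-D3(BJ)/def2-SVP to B3LYP/6-31G(d)//B3LYP-D3(BJ)/def2-SVP the barrier, counted from the reactant at its lowest located minimum, rises by 1.1 kcal/mol; both barriers are in electronic energy in the gas phase.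

The second single point puts the saddle point at a barrier that comes to 37.5 kcal/mol above the reactant at its lowest located minimum, in electronic energy at PBE0-D3(BJ)/def2-TZVP//B3LYP-D3(BJ)/def2-SVP in the gas phase. Beside that barrier stands a 16.1 kcal/mol reaction energy between the separate, relaxed molecules of the two sides, in electronic energy at PBE0-D3(BJ)/def2-TZVP//B3LYP-D3(BJ)/def2-SVP in the gas phase. From B3LYP-D3(BJ)/def2-SVP to PBE0-D3(BJ)/def2-TZVP//B3LYP-D3(BJ)/def2-SVP the barrier, counted from the reactant at its lowest located minimum, moves by 0.8 kcal/mol: the two values count as about the same; both barriers are in electronic energy in the gas phase.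

What does the third one say? It shows a barrier that comes to 43.5 kcal/mol above the reactant at its lowest located minimum, in electronic energy at M06-2X/def2-TZVP//B3LYP-D3(BJ)/def2-SVP in the gas phase. The two sides of the step then stand at a 16.0 kcal/mol reaction energy between the separate, relaxed molecules of the two sides, in electronic energy at M06-2X/def2-TZVP//B3LYP-D3(BJ)/def2-SVP in the gas phase. From B3LYP-D3(BJ)/def2-SVP to M06-2X/def2-TZVP//B3LYP-D3(BJ)/def2-SVP the barrier, counted from the reactant at its lowest located minimum, rises by 6.8 kcal/mol; both barriers are in electronic energy in the gas phase.

The fourth single point has a barrier that comes to 39.9 kcal/mol above the reactant at its lowest located minimum, in electronic energy at ωB97X-D/def2-TZVP//B3LYP-D3(BJ)/def2-SVP in the gas phase. Across the step it shows a 12.7 kcal/mol reaction energy between the separate, relaxed molecules of the two sides, in electronic energy at ωB97X-D/def2-TZVP//B3LYP-D3(BJ)/def2-SVP in the gas phase. From B3LYP-D3(BJ)/def2-SVP to ωB97X-D/def2-TZVP//B3LYP-D3(BJ)/def2-SVP the barrier, counted from the reactant at its lowest located minimum, rises by 3.2 kcal/mol; both barriers are in electronic energy in the gas phase.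

That leaves the fifth, with a barrier that comes to 42.0 kcal/mol above the reactant at its lowest located minimum, in electronic energy at ωB97M-V/def2-TZVP//B3LYP-D3(BJ)/def2-SVP in the gas phase. Its figure for the step as drawn is a 15.2 kcal/mol reaction energy between the separate, relaxed molecules of the two sides, in electronic energy at ωB97M-V/def2-TZVP//B3LYP-D3(BJ)/def2-SVP in the gas phase. From B3LYP-D3(BJ)/def2-SVP to ωB97M-V/def2-TZVP//B3LYP-D3(BJ)/def2-SVP the barrier, counted from the reactant at its lowest located minimum, rises by 5.3 kcal/mol; both barriers are in electronic energy in the gas phase.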